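`CC(C)C[C@:8]1(C)[CH:5]=[CH:7][CH2:4][S:3]1(=O)=O`

C8-S3 and C4-S3 are the two bonds that have to break in `CC(C)C[C@:8]1(C)[CH:5]=[CH:7][CH2:4][S:3]1(=O)=O>>CC(C)C/[C:8](C)=[CH:5]\[CH:7]=[CH2:4].O=[S:3]=O`, and no bond has to be made between atoms that are apart on the left. The step drawn here, read from left to right, is a cheletropic loss of sulfur dioxide from a 3-sulfolene to a diene. The reactant is a five-membered ring of four carbons and one sulfur, with two oxygens double-bonded to that sulfur. S3 is bonded to C8 on one side and C4 on the other. C4 is a methylene, and C5 and C7 each carry one hydrogen and share the ring double bond. C8 is bonded to C5 and carries a methyl group and an isobutyl group; it is a stereocentre as drawn. The product side has two molecules. One is sulfur dioxide: S3 with its two oxygens, bonded to no carbon. The other is an open-chain diene running C8, C5, C7, C4, with C4 as a methylene end and no stereocentre. C8-C5 rises to a double bond, and C7-C4 rises to a double bond. C5-C7 drops to a single bond. As drawn, the isobutyl group on C8 stands on the same side of C8-C5 as C7, and the methyl group stands on the opposite side. The geometries come from B3LYP-D3(BJ)/def2-SVP and stay the same at both levels; all energies are electronic energies in the gas phase; a reaction energy is the difference between the separate, relaxed molecules of the two sides. From B3LYP/def2-SVP to B3LYP-D3(BJ)/def2-SVP this step's reaction energy goes from -1.1 kcal/mol to 9.5 kcal/mol: the reaction energy shifts by +10.6 kcal/mol; the two levels give the reaction energy opposite signs. Among the 493 steps counted for this class, the shift has a median of +7.6 kcal/mol, eight of ten from +6.3 kcal/mol to +10.1 kcal/mol; this step is among those counted and lies over that span. As to a further step of the class, the class's rule gives its reaction energy at B3LYP-D3(BJ)/def2-SVP as the one at B3LYP/def2-SVP plus 7.6 kcal/mol, with a margin of 2.5 kcal/mol (how far the span above reaches from its median); the margin tells how well the one level can stand in for the other in this class, not how accurate either is. This step by the rule: -1.1 kcal/mol plus 7.6 kcal/mol comes to 6.5 kcal/mol, where B3LYP-D3(BJ)/def2-SVP gives 9.5 kcal/mol, a gap of 3.0 kcal/mol, outside the margin.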